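Here is the reaction `Fc1cc(F)cc([C:5]([CH:6]=[C:7]=[O:10])=[O:2])c1.C[C:4](C(F)(F)F)=[O:1]>>C[C@@:4]1(C(F)(F)F)[O:2][C:5](c2cc(F)cc(F)c2)=[CH:6][C:7](=[O:10])[O:1]1`: how far does its barrier depend on the way we calculate it, and what do I allow for on the next step of this kind?

Two bonds have to be made, O2-C4 and C7-O1, and the other changes are changes of bond order between atoms that stay joined. As drawn, from left to right, this step is a [4+2] cycloaddition of an alpha-oxoketene with a carbonyl compound to a 1,3-dioxin-4-one.

Take the two molecules in turn. The ketene `[O:10]=[C:7]=[CH:6][C:5](=[O:2])c1cc(F)cc(F)c1` offers a chain of four reacting atoms: O2, C5, C6 and C7. O2 is a ketone oxygen, double-bonded to C5. C5 carries a difluorophenyl ring, with both fluorine atoms meta to C5, and a single bond joins it to C6. C6 bears one hydrogen and is double-bonded to the ketene carbon C7, which is double-bonded in turn to O10. The ketone `C[C:4](=[O:1])C(F)(F)F` offers two reacting atoms: C4 carries a methyl group and a trifluoromethyl group and is double-bonded to O1.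

O2 bonds to C4 and C7 bonds to O1, so the two ends of the chain are tied to the two atoms of the carbonyl group. In the same step, O2-C5 drops to a single bond, C5-C6 rises to a double bond, C6-C7 drops to a single bond and C4-O1 drops to a single bond.

The product `C[C@:4]1(C(F)(F)F)[O:1][C:7](=[O:10])[CH:6]=[C:5](c2cc(F)cc(F)c2)[O:2]1` holds a new six-membered ring, with O1 and O2 both on C4. C4 is now a stereocentre, bearing the methyl group, the trifluoromethyl group, O1 and O2; C7 now bears O1 as well as its carbonyl oxygen O10, and C5 keeps the difluorophenyl ring on the new ring double bond to C6.

Barriers from the complex of the two partners, in electronic energy, in the gas phase, on geometries optimised at B3LYP-D3(BJ)/def2-SVP. The two molecules first bind to a complex that lies 7.9 kcal/mol below them at M06-2X/def2-TZVP; from the separated molecules the saddle point stands at 5.5 kcal/mol: the barriers here count from the complex, where the climb starts. This step's barrier reads 13.4 kcal/mol at M06-2X/def2-TZVP and 11.9 kcal/mol at ωB97M-V/def2-TZVP, a move by -1.5 kcal/mol. In its class, 248 steps computed alike, the same change comes to -1.1 kcal/mol in the median and to between -1.5 kcal/mol and -0.7 kcal/mol in eight of ten: this step lies at the lower edge of that span. In eight of ten or more of these steps the class's median, added to the barrier at M06-2X/def2-TZVP, gave the barrier at ωB97M-V/def2-TZVP to within 0.4 kcal/mol: on a next step of the class computed alike allow for that much. This step's own sum, 12.3 kcal/mol, misses its barrier at ωB97M-V/def2-TZVP by 0.4 kcal/mol: within the allowance; taken as it is, the barrier at M06-2X/def2-TZVP misses that at ωB97M-V/def2-TZVP by 1.5 kcal/mol; this step is one of the 248 steps counted.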